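`O[CH2:5][CH3:4].CC=[C:2]=[NH:7]`

You start from what the drawing shows, where a hydroxyl group sits on C5 and a methyl-bearing carbon stands next to C2: `O[CH2:5][CH3:4].CC=[C:2]=[NH:7]>>O[CH:5]=[CH2:4].C/C=[CH:2]/[NH2:7]`. What changes in this step is this: a carbon-hydrogen bond forms, a hydrogen-nitrogen bond forms, two carbon-hydrogen bonds break, a carbon-carbon single bond becomes a double bond and a carbon-nitrogen double bond becomes a single bond; the class of this step holds steps that start from two molecules, taken from a public data set and computed anew, that share one pattern of such changes with it. In the steps of one class the same bonds change and the same ones share an atom; the members have at most 9 non-hydrogen atoms.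

Which molecule is which? On the left stands ethanol, with C5 as the carbon that bears the hydroxyl group and C4 as its methyl carbon. Its partner is a ketenimine: C2 is the middle carbon of two cumulated double bonds, one to N7 and the other to the carbon that carries the methyl group, and N7 bears one hydrogen. Which hydrogens take part? H5 sits on C5, beside the oxygen, and H4 sits on C4. C5-H5 breaks and C2-H5 forms. C4-H4 breaks and N7-H4 forms. What do the reacting atoms make at the saddle point? They form a ring of six atoms: C5, C4, H4, N7, C2 and H5. And what is new in the products? C5-C4 rises to a double bond, which gives an enol with its hydroxyl group on C5. C2-N7 drops to a single bond, C2 now bears the former H5, and N7 is an amino group with two hydrogens.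

B3LYP-D3(BJ)/def2-SVP, gas phase, for energies, geometries and harmonic frequencies alike; in this class two molecules meet at the saddle point, and both barriers count from the separated molecules. The energy that vibrations keep at absolute zero, the zero-point energy, differs between starting point and saddle point: that difference is added to the electronic barrier. A correction of -2.5 kcal/mol leads from this step's barrier of 39.7 kcal/mol in electronic energy to 37.2 kcal/mol with zero-point energy. Over 43 counted steps of the class: a median correction of -3.1 kcal/mol, -3.8 kcal/mol to -2.5 kcal/mol for four in five; this step's correction lies at the upper end of that range. A margin of 0.7 kcal/mol around the electronic barrier less 3.1 kcal/mol took in at least four in five of these steps: keep it for a further step. Checked on this step itself: 36.6 kcal/mol from the rule, 37.2 kcal/mol from the calculation, a distance of 0.6 kcal/mol, inside the margin. B3LYP-D3(BJ)/def2-SVP puts this step's electronic barrier too low: on the same geometries ωB97M-V/def2-TZVP gives 50.9 kcal/mol.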